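The bonds to be made and broken come before anything else, so we write the step on the board: `[CH:7]#[N+:4][NH-:6].C/[CH:9]=[CH:3]\[N+](=O)[O-]>>C[C@@H:9]1[NH:6][N:4]=[CH:7][C@@H:3]1[N+](=O)[O-]`. Two bonds form, C7-C3 and N6-C9. No bond in the drawing breaks outright. C3-C9 drops to a single bond, and C7-N4 is drawn triple on the left and double on the right. As drawn, from left to right, this step is a 1,3-dipolar cycloaddition of a nitrile imine to an alkene.

Let us look at the atoms. C7 carries one hydrogen, N4 carries the positive formal charge, and N6 carries a hydrogen and the negative formal charge. On the other molecule, C9 bears the methyl group and C3 bears the nitro group. The ring of the product has five atoms: C9, N6, N4, C7 and C3.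

The saddle point and the minima on both sides are optimised at B3LYP-D3(BJ)/def2-SVP, and at the saddle point the reacting atoms form a ring of five atoms. Every other level we put up today is a single point on those structures. Two questions go on the board. How high does the saddle point stand at each level? And how far apart do the numbers come out from level to level?

Energies are given in electronic energy at B3LYP-D3(BJ)/def2-SVP in the gas phase and a barrier is counted from the separated molecules, unless something else is named.

We start with the level of the optimisation, where the calculation gives a barrier of 2.1 kcal/mol at B3LYP-D3(BJ)/def2-SVP in the gas phase, in electronic energy, above the separated molecules. The step as a whole comes to a reaction energy of -63.0 kcal/mol at B3LYP-D3(BJ)/def2-SVP in the gas phase, in electronic energy, between the separate, relaxed molecules of the two sides.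

Now we change the basis set and stay with the same functional. This single point brings a barrier of 4.6 kcal/mol at B3LYP-D3(BJ)/def2-TZVP//B3LYP-D3(BJ)/def2-SVP in the gas phase, in electronic energy, above the separated molecules. For the whole step we write a reaction energy of -56.4 kcal/mol at B3LYP-D3(BJ)/def2-TZVP//B3LYP-D3(BJ)/def2-SVP in the gas phase, in electronic energy, between the separate, relaxed molecules of the two sides. In electronic energy in the gas phase, the change from B3LYP-D3(BJ)/def2-SVP to B3LYP-D3(BJ)/def2-TZVP//B3LYP-D3(BJ)/def2-SVP raises the barrier, counted from the separated molecules, by 2.5 kcal/mol.

Next comes a second functional, with the basis set of the optimisation. In electronic energy in the gas phase, the change from B3LYP-D3(BJ)/def2-SVP to PBE0-D3(BJ)/def2-SVP//B3LYP-D3(BJ)/def2-SVP moves the barrier, counted from the separated molecules, by 0.8 kcal/mol: the two values count as about the same. Behind that shift stands a barrier of 1.3 kcal/mol at PBE0-D3(BJ)/def2-SVP//B3LYP-D3(BJ)/def2-SVP in the gas phase, in electronic energy, above the separated molecules, and beside it we write a barrier of 9.2 kcal/mol at PBE0-D3(BJ)/def2-SVP//B3LYP-D3(BJ)/def2-SVP in the gas phase, in electronic energy, above the complex of the two partners. The depth of the complex is no sharp number here: in a double-zeta basis close partners borrow each other's basis functions, and that lowers both the complex and the transition state by a few kcal/mol against the separated molecules. For the whole step we note a reaction energy of -72.1 kcal/mol at PBE0-D3(BJ)/def2-SVP//B3LYP-D3(BJ)/def2-SVP in the gas phase, in electronic energy, between the separate, relaxed molecules of the two sides.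

A third functional goes up now, again with the basis set of the optimisation. Here we write down a barrier of 4.6 kcal/mol at ωB97X-D/def2-SVP//B3LYP-D3(BJ)/def2-SVP in the gas phase, in electronic energy, above the separated molecules. The step as a whole comes to a reaction energy of -71.7 kcal/mol at ωB97X-D/def2-SVP//B3LYP-D3(BJ)/def2-SVP in the gas phase, in electronic energy, between the separate, relaxed molecules of the two sides. In electronic energy in the gas phase, the change from B3LYP-D3(BJ)/def2-SVP to ωB97X-D/def2-SVP//B3LYP-D3(BJ)/def2-SVP raises the barrier, counted from the separated molecules, by 2.5 kcal/mol.

We keep that functional and change the basis set. The new entry is a barrier of 5.2 kcal/mol at ωB97X-D/6-311+G(d,p)//B3LYP-D3(BJ)/def2-SVP in the gas phase, in electronic energy, above the separated molecules. Beside it goes a reaction energy of -68.1 kcal/mol at ωB97X-D/6-311+G(d,p)//B3LYP-D3(BJ)/def2-SVP in the gas phase, in electronic energy, between the separate, relaxed molecules of the two sides. In electronic energy in the gas phase, the change from B3LYP-D3(BJ)/def2-SVP to ωB97X-D/6-311+G(d,p)//B3LYP-D3(BJ)/def2-SVP raises the barrier, counted from the separated molecules, by 3.1 kcal/mol.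

The last entry on the board is a fourth functional, with the basis set of our second line. It brings a barrier of 5.2 kcal/mol at ωB97M-V/def2-TZVP//B3LYP-D3(BJ)/def2-SVP in the gas phase, in electronic energy, above the separated molecules. The step itself comes to a reaction energy of -68.1 kcal/mol at ωB97M-V/def2-TZVP//B3LYP-D3(BJ)/def2-SVP in the gas phase, in electronic energy, between the separate, relaxed molecules of the two sides. In electronic energy in the gas phase, the change from B3LYP-D3(BJ)/def2-SVP to ωB97M-V/def2-TZVP//B3LYP-D3(BJ)/def2-SVP raises the barrier, counted from the separated molecules, by 3.1 kcal/mol.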